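How high is the barrier of the step below, and which numbers can stand for that barrier?

In the lactone `COc1ccccc1[C:3]1=[CH:7][C@@H:8](C)[O:2][C:6](=O)[CH2:4]1`, C3 carries the methoxyphenyl group and C8 carries a methyl group. C6 is the carbonyl carbon, joined to C4 and to the ring oxygen O2, and C4 is a methylene carbon. The step is drawn as `COc1ccccc1[C:3]1=[CH:7][C@@H:8](C)[O:2][C:6](=O)[CH2:4]1>>COc1ccccc1[C:3](/[CH:7]=[CH:8]/C)=[CH2:4].O=[C:6]=[O:2]`. The step drawn here, read from left to right, is a retro-hetero-Diels-Alder loss of carbon dioxide from a 3,6-dihydro-2-pyranone to a diene. Two bonds break, C4-C6 and C8-O2. C4-C3, C7-C8 and O2-C6 rise to double bonds, and C3-C7 drops to a single bond. The diene runs through C4, C3, C7 and C8, with the aryl group still on C3 and the methyl group still on C8.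

The forecaster reasoned that both breaking bonds would stretch in one motion. The forecaster expected the aryl group to lend the saddle point part of its conjugation with the forming diene. The forecaster reasoned that the methyl group would stabilise a partial positive charge on C8. The forecaster judged that breaking two bonds of the lactone at once would still be costly. For the overall balance, the forecaster reasoned that two bonds would be traded for one new pi bond and a very stable carbon dioxide. The forecaster expected near balance in electronic energy, with a tilt toward the products from the aryl conjugation and the methyl group.

Now to the calculation. Barriers are counted from the reactant at its lowest located minimum; unless something else is named they are given in electronic energy, in the gas phase, at ωB97M-V/def2-TZVP//B3LYP-D3(BJ)/def2-SVP. The starting figure is a 38.4 kcal/mol barrier in electronic energy above the reactant at its lowest located minimum at ωB97M-V/def2-TZVP//B3LYP-D3(BJ)/def2-SVP in the gas phase. The blind forecast of 42.0 kcal/mol for the barrier in electronic energy above the reactant at its lowest located minimum at ωB97M-V/def2-TZVP//B3LYP-D3(BJ)/def2-SVP in the gas phase came out 3.6 kcal/mol too high.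

The same saddle point can be quoted in other kinds of energy. The first step away from the bare figure brings a 36.3 kcal/mol barrier in electronic energy with zero-point energy above the reactant at its lowest located minimum at ωB97M-V/def2-TZVP//B3LYP-D3(BJ)/def2-SVP in the gas phase. Next comes a 36.4 kcal/mol barrier in enthalpy above the reactant at its lowest located minimum at ωB97M-V/def2-TZVP//B3LYP-D3(BJ)/def2-SVP in the gas phase.

The next quantity is the one that enters the rate of a step: the difference between the transition state and the reactant at a given temperature, with the thermal and entropic terms counted. The calculation puts a 36.5 kcal/mol barrier in free energy (harmonic, 1 atm) above the reactant at its lowest located minimum at ωB97M-V/def2-TZVP//B3LYP-D3(BJ)/def2-SVP in the gas phase. A different handling of the soft vibrations brings a 36.2 kcal/mol barrier in free energy (low modes after Grimme, 1 atm) above the reactant at its lowest located minimum at ωB97M-V/def2-TZVP//B3LYP-D3(BJ)/def2-SVP in the gas phase. For the other standard state there stand a 36.5 kcal/mol barrier in free energy (harmonic, 1 M) above the reactant at its lowest located minimum at ωB97M-V/def2-TZVP//B3LYP-D3(BJ)/def2-SVP in the gas phase and a 36.2 kcal/mol barrier in free energy (low modes after Grimme, 1 M) above the reactant at its lowest located minimum at ωB97M-V/def2-TZVP//B3LYP-D3(BJ)/def2-SVP in the gas phase.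

What remains is where the step leads. The path has a reaction energy in electronic energy between the minima at the two ends of the path at B3LYP-D3(BJ)/def2-SVP in the gas phase that comes to 0.9 kcal/mol. It also has a reaction energy in electronic energy between the minima at the two ends of the path at ωB97M-V/def2-TZVP//B3LYP-D3(BJ)/def2-SVP in the gas phase that comes to 1.5 kcal/mol. The step has a reaction energy in electronic energy between the separate, relaxed molecules of the two sides at ωB97M-V/def2-TZVP//B3LYP-D3(BJ)/def2-SVP in the gas phase that comes to 4.7 kcal/mol. The blind forecast of -3.0 kcal/mol for the reaction energy in electronic energy between the separate, relaxed molecules of the two sides at ωB97M-V/def2-TZVP//B3LYP-D3(BJ)/def2-SVP in the gas phase came out 7.7 kcal/mol too low.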